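Take the step as drawn: `C[C:1](O[C:5](C)(O)[CH:4](C)[OH:7])=[O:2]>>C[C:1]1([OH:2])O[C:5]1(C)O.C[CH:4]=[O:7]`. What can be read off before any energy is known? C1 is the carbonyl carbon of an ester group; it bears a methyl group, the double-bonded O2 and the ester oxygen. That oxygen links it to C5, which carries a methyl group, a hydroxyl group and C4. C4 bears a methyl group, one hydrogen and O7, and O7 holds H7 as a hydroxyl group.

What has to change? C5-C1 forms and O2-H7 forms. C5-C4 breaks and O7-H7 breaks. C4-O7 rises to a double bond, and C1-O2 drops to a single bond. C1, C5 and the oxygen between them close a ring of three atoms in `CC1(O)OC1(C)O`, and `CC=O` leaves as a separate molecule. At the saddle point the reacting atoms form a ring of six atoms.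

That saddle point and the minima on both sides were optimised at B3LYP-D3(BJ)/def2-SVP in the gas phase; every other level named below is a single point on those geometries. Two questions are open. How high is the barrier, and what happens to that number when the level changes? A sceptic asks for the size of each change before asking for any single barrier. Unless something else is named, an energy here is an electronic energy at B3LYP-D3(BJ)/def2-SVP in the gas phase, and a barrier is counted from the minimum at the reactant end of the path.

Begin with the dispersion term. At B3LYP-D3(BJ)/def2-SVP, in electronic energy, the D3(BJ) dispersion term lowers the barrier, counted from the minimum at the reactant end of the path, by 1.6 kcal/mol. What does M06-2X/def2-TZVP do to the barrier? In electronic energy in the gas phase, the change from B3LYP-D3(BJ)/def2-SVP to M06-2X/def2-TZVP//B3LYP-D3(BJ)/def2-SVP raises the barrier, counted from the minimum at the reactant end of the path, by 1.1 kcal/mol. And ωB97M-V/def2-TZVP? In electronic energy in the gas phase, the change from B3LYP-D3(BJ)/def2-SVP to ωB97M-V/def2-TZVP//B3LYP-D3(BJ)/def2-SVP raises the barrier, counted from the minimum at the reactant end of the path, by 3.3 kcal/mol.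

With the shifts known, the barriers themselves can be asked for, in the same order. The starting value is a barrier of 71.6 kcal/mol in electronic energy above the minimum at the reactant end of the path at B3LYP-D3(BJ)/def2-SVP in the gas phase. Next stands a barrier of 73.3 kcal/mol in electronic energy above the minimum at the reactant end of the path at B3LYP/def2-SVP//B3LYP-D3(BJ)/def2-SVP in the gas phase. The third value is a barrier of 72.8 kcal/mol in electronic energy above the minimum at the reactant end of the path at M06-2X/def2-TZVP//B3LYP-D3(BJ)/def2-SVP in the gas phase. The last barrier to ask about is a barrier of 74.9 kcal/mol in electronic energy above the minimum at the reactant end of the path at ωB97M-V/def2-TZVP//B3LYP-D3(BJ)/def2-SVP in the gas phase.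

One quantity remains to be checked: what separates the two ends of the path? Here the geometry's own level gives a reaction energy of 38.3 kcal/mol in electronic energy between the minima at the two ends of the path at B3LYP-D3(BJ)/def2-SVP in the gas phase. Next stands a reaction energy of 37.7 kcal/mol in electronic energy between the minima at the two ends of the path at B3LYP/def2-SVP//B3LYP-D3(BJ)/def2-SVP in the gas phase. Then comes a reaction energy of 36.5 kcal/mol in electronic energy between the minima at the two ends of the path at M06-2X/def2-TZVP//B3LYP-D3(BJ)/def2-SVP in the gas phase. The step closes with a reaction energy of 36.8 kcal/mol in electronic energy between the minima at the two ends of the path at ωB97M-V/def2-TZVP//B3LYP-D3(BJ)/def2-SVP in the gas phase.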